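Which groups sit on the reacting atoms? Read them off the drawing of the reaction: `C/[CH:2]=[N:6]\O.O=[CH:4][OH:1]>>C[CH:2]([N:6](O)[CH:4]=O)[OH:1]`. In this step a carbon-nitrogen bond forms, a carbon-oxygen bond forms, a carbon-oxygen bond breaks and a carbon-nitrogen double bond becomes a single bond; the steps of its class, steps that start from two molecules, taken from a public data set and computed anew, all share this pattern of bonds between the same elements. For the class it counts which bonds change and which of them share an atom, nothing else in the molecules; no member has more than 10 non-hydrogen atoms.

Now take your two molecules one at a time. One is acetaldehyde oxime: C2 carries a methyl group and one hydrogen and is double-bonded to N6, and N6 carries a hydroxyl group. The other is formic acid: C4 carries one hydrogen and a carbonyl oxygen, and its single bond goes to the hydroxyl oxygen O1, which bears the acid's hydrogen. Which bonds change between these two molecules? N6-C4 forms, joining the oxime nitrogen to the acid carbon. C4-O1 breaks, and C2-O1 forms, which hands the hydroxyl group from C4 to C2. C2-N6 drops to a single bond. What do the reacting atoms make at the saddle point? There C2, N6, C4 and O1 form a ring of four atoms. And what is new in the product? C2 now bears the hydroxyl group O1 beside its methyl group and hydrogen, and N6 bears a formyl group through C4 beside its own hydroxyl group.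

Barriers from the separated molecules, in electronic energy, in the gas phase, on geometries optimised at B3LYP-D3(BJ)/def2-SVP. This step's barrier reads 48.3 kcal/mol at B3LYP/def2-SVP and 43.9 kcal/mol at B3LYP-D3(BJ)/def2-SVP, a move by -4.4 kcal/mol. The class's own record, 70 steps computed alike: a median move of -5.7 kcal/mol, eight of ten from -7.2 kcal/mol to -4.4 kcal/mol: this step lies at the upper edge of that span. What carries over to a next step computed alike is the barrier at B3LYP/def2-SVP plus the class's median, with an allowance of 1.5 kcal/mol, as an estimate of the barrier at B3LYP-D3(BJ)/def2-SVP: eight of ten or more of the counted steps lay inside. Taken as it is, this step's barrier at B3LYP/def2-SVP misses the one at B3LYP-D3(BJ)/def2-SVP by 4.4 kcal/mol; adding the median gives 42.6 kcal/mol and leaves 1.3 kcal/mol: within the allowance. The 70 steps counted include this step.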